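`C/[C:3](=[CH:4]\N)[NH:2][N:9]=O>>C[C:3]1([N:9]=O)[CH:4](N)[NH:2]1` The reactant as drawn is an open chain: a carbon-carbon double bond that carries a methyl group and a nitrosated amino group at one end and a free amino group at the other. The product is a three-membered ring of two carbons and one nitrogen, with the nitroso group on a ring carbon. N2-C4 forms, C3-N9 forms and N2-N9 breaks.

Reactant end of the path, transition state, product end: in that order, the Wiberg orders (IAO basis, at B3LYP-D3(BJ)/def2-SVP) of the bonds that change: N2-C4 0.03, 0.19, 1.01; C3-N9 0.02, 0.74, 1.08; N2-N9 1.30, 0.48, 0.07; C3-C4 1.68, 1.14, 0.78. C3 is the methyl-bearing carbon of the double bond and N9 the nitrogen of the nitroso group, while C4 is the carbon that holds the free amino group; of the bonds that form or break, C3-N9, which forms, has come furthest at the transition state, 68% of its change in bond order, and N2-C4, which forms, least, 17%. The reacting atoms form a ring of four atoms at the transition state. The transition state has a single imaginary frequency of 471i cm-1; of the stretching of the three forming and breaking bonds in that mode C3-N9 makes up the largest share, 60%.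

The IAO charges on the labelled atoms, at B3LYP-D3(BJ)/def2-SVP, in e, again at the reactant end of the path, the transition state and the product end: C4 -0.07, 0.07, 0.12; C3 0.03, 0.16, 0.15; N9 0.11, 0.04, 0.04; N2 -0.14, -0.55, -0.42. N2 is the nitrogen with one hydrogen that joins C3 to the nitroso group in the reactant and becomes the ring nitrogen of the product; at the transition state N2 is more negative than at the reactant end of the path, by 0.41 e, and than at the product end, by 0.13 e. The two carbons of the former double bond become the ring carbons, and among the labelled atoms C4 and C3 have become more positive on the way to the transition state, by 0.14 e and 0.13 e, more than any other. The Wiberg orders of an atom's own changing bonds, summed at the reactant end of the path, then at the transition state, then at the product end: N2 (N2-C4 and N2-N9): 1.33, 0.67, 1.08, with its lowest value at the transition state; C4 (N2-C4 and C3-C4): 1.71, 1.33, 1.79, with its lowest value at the transition state; C3 (C3-N9 and C3-C4): 1.70, 1.88, 1.86, with a value at the transition state that is neither its lowest nor its highest by as much as 0.10. Of every 100 labelled atoms, in the steps computed for this set as this one was, that have two or more changing bonds and are more negative at the transition state than at either end of the path, the sum of these bonds' orders is lowest at the transition state, by 0.10 or more against both ends, in 95, neither lowest nor highest by that much in 5, and highest in 0; N2 is one of the 95 with the lowest sum at the transition state. For the passage of the nitroso group from N2 to C3 with closure of the ring, the calculation gives a barrier in electronic energy above the minimum at the reactant end of the path at ωB97M-V/def2-TZVP//B3LYP-D3(BJ)/def2-SVP in the gas phase that comes to 61.4 kcal/mol.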